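Let us start with what is drawn on the board: `CCC1(CC)C[CH:5]([Se@@:3](C)=[O:2])[CH2:6]1>>CCC1(CC)C[CH:5]=[CH:6]1.C[Se:3][OH:2]`. The four-membered carbon ring carries two ethyl groups on one ring carbon. C5 carries the selenium Se3, and Se3 bears a methyl group and the oxygen O2. C6, the neighbour of C5, carries H6 and is also joined to the ring carbon with the two ethyl groups. Reading across the arrow, we see two bonds break, C5-Se3 and H6-C6, and one form, H6-O2, while C6-C5 rises to a double bond and Se3-O2 drops to a single bond. On the right stand a four-membered ring with that double bond and a small selenium compound holding the methyl group, O2 and H6.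

The step drawn here, read from left to right, is a selenoxide syn elimination.

The saddle point and the minima on both sides are optimised at B3LYP-D3(BJ)/def2-SVP, and every other level we write down is a single point on those geometries. How high is the barrier at each level? What reaction energy goes with each? And how far does each barrier differ from the one at the geometry's own level?

Here the level is B3LYP-D3(BJ)/def2-SVP in the gas phase, energies are told in electronic energy and a barrier is measured from the reactant at its lowest located minimum, save where something else is named. We begin with the geometry's own level, where the calculation arrives at a barrier that comes to 22.7 kcal/mol in electronic energy above the reactant at its lowest located minimum at B3LYP-D3(BJ)/def2-SVP in the gas phase. Next on the board goes a barrier that comes to 24.1 kcal/mol in electronic energy above the reactant at its lowest located minimum at B3LYP/6-31G(d)//B3LYP-D3(BJ)/def2-SVP in the gas phase. Beneath it we write a barrier that comes to 25.0 kcal/mol in electronic energy above the reactant at its lowest located minimum at B3LYP-D3(BJ)/6-31G(d)//B3LYP-D3(BJ)/def2-SVP in the gas phase. The following line has a barrier that comes to 26.0 kcal/mol in electronic energy above the reactant at its lowest located minimum at B3LYP-D3(BJ)/def2-TZVP//B3LYP-D3(BJ)/def2-SVP in the gas phase. Turning to another name, we find a barrier that comes to 27.4 kcal/mol in electronic energy above the reactant at its lowest located minimum at M06-2X/6-31G(d)//B3LYP-D3(BJ)/def2-SVP in the gas phase. Our last line in this column is a barrier that comes to 27.1 kcal/mol in electronic energy above the reactant at its lowest located minimum at PBE0-D3(BJ)/def2-TZVP//B3LYP-D3(BJ)/def2-SVP in the gas phase.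

Now the second column, in the same order. Here we start with a reaction energy of 10.9 kcal/mol in electronic energy between the separate, relaxed molecules of the two sides at B3LYP-D3(BJ)/def2-SVP in the gas phase. Then we have a reaction energy of 4.9 kcal/mol in electronic energy between the separate, relaxed molecules of the two sides at B3LYP/6-31G(d)//B3LYP-D3(BJ)/def2-SVP in the gas phase. The next entry is a reaction energy of 13.1 kcal/mol in electronic energy between the separate, relaxed molecules of the two sides at B3LYP-D3(BJ)/6-31G(d)//B3LYP-D3(BJ)/def2-SVP in the gas phase. Below that stands a reaction energy of 10.5 kcal/mol in electronic energy between the separate, relaxed molecules of the two sides at B3LYP-D3(BJ)/def2-TZVP//B3LYP-D3(BJ)/def2-SVP in the gas phase. The calculation then supplies a reaction energy of 8.9 kcal/mol in electronic energy between the separate, relaxed molecules of the two sides at M06-2X/6-31G(d)//B3LYP-D3(BJ)/def2-SVP in the gas phase. This column closes with a reaction energy of 14.5 kcal/mol in electronic energy between the separate, relaxed molecules of the two sides at PBE0-D3(BJ)/def2-TZVP//B3LYP-D3(BJ)/def2-SVP in the gas phase.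

Let us return to the barriers and set each one against the geometry's own level, keeping the same order. From B3LYP-D3(BJ)/def2-SVP to B3LYP/6-31G(d)//B3LYP-D3(BJ)/def2-SVP the barrier, counted from the reactant at its lowest located minimum, rises by 1.4 kcal/mol; both barriers are in electronic energy in the gas phase. With the next line, from B3LYP-D3(BJ)/def2-SVP to B3LYP-D3(BJ)/6-31G(d)//B3LYP-D3(BJ)/def2-SVP the barrier, counted from the reactant at its lowest located minimum, rises by 2.3 kcal/mol; both barriers are in electronic energy in the gas phase. On the line below, from B3LYP-D3(BJ)/def2-SVP to B3LYP-D3(BJ)/def2-TZVP//B3LYP-D3(BJ)/def2-SVP the barrier, counted from the reactant at its lowest located minimum, rises by 3.3 kcal/mol; both barriers are in electronic energy in the gas phase. Moving to the other names, from B3LYP-D3(BJ)/def2-SVP to M06-2X/6-31G(d)//B3LYP-D3(BJ)/def2-SVP the barrier, counted from the reactant at its lowest located minimum, rises by 4.7 kcal/mol; both barriers are in electronic energy in the gas phase. And on the final line, from B3LYP-D3(BJ)/def2-SVP to PBE0-D3(BJ)/def2-TZVP//B3LYP-D3(BJ)/def2-SVP the barrier, counted from the reactant at its lowest located minimum, rises by 4.4 kcal/mol; both barriers are in electronic energy in the gas phase.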